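The bonds at stake can be read from the drawn reaction `O=C[C:4]([CH:5]=[CH2:7])=[CH2:2].FC[CH:1]=[O:9]>>O=C[C:4]1=[CH:5][CH2:7][C@H:1](CF)[O:9][CH2:2]1`: C7-C1 and C2-O9 form. C1-O9 drops to a single bond, as do C7-C5 and C4-C2, while C5-C4 rises to a double bond. C7 and C2 are the two methylene ends of the diene `[CH2:7]=[CH:5][C:4](=[CH2:2])C=O`, and C1 and O9 are the carbon and oxygen of the carbonyl group in `[O:9]=[CH:1]CF`. C7 is joined to C1 and C2 to O9, so a ring closes. The product ring holds six atoms: O9, C1, C7, C5, C4 and C2.

One group is changed. In the formyl member C4 carries the formyl group; in the bromo member the diene is `[CH2:7]=[CH:5][C:4](=[CH2:2])Br`, with a bromine atom on C4. The partner stays the same. C4 takes part in neither new bond, but it lies next to C2, one end of C2-O9, and it stands in both C5-C4 and C4-C2. In the product the group sits on the ring double bond C5-C4.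

What does this exchange do to the barrier, to the progress of each new bond, to the evenness of the bond changes and to the end of the step? Here the level is ωB97M-V/def2-TZVP//B3LYP-D3(BJ)/def2-SVP in the gas phase, energies are told in electronic energy and a barrier is measured from the separated molecules, save where something else is named. With that convention, going from the bromo member to the formyl member lowers the barrier in electronic energy above the separated molecules at ωB97M-V/def2-TZVP//B3LYP-D3(BJ)/def2-SVP in the gas phase by 4.4 kcal/mol, from 23.3 kcal/mol to 18.9 kcal/mol.

At the transition state of each member the reacting atoms form a ring of six atoms, and the calculation has both as endo. How far has C2-O9 come, the new bond with an end next to C4? And how far has C7-C1 come, at the other end of the diene? Bond orders are Wiberg bond orders in the IAO basis, at B3LYP-D3(BJ)/def2-SVP. Set side by side, the two members are about the same in the mean share of their change in bond order that the two forming bonds have made, the share of its change in bond order that C7-C1 has made and the share of its change in bond order that C2-O9 has made, all at the transition state. Within one member, at the transition state of the formyl member, C7-C1 and C2-O9 are about equally far along.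

How evenly do the bonds change in each case? The synchronicity at the transition state of the formyl member, 0.97, is larger than that at the transition state of the bromo member, 0.89. As for the place on the path, the transition state is central in both members.

Where does the step end? For the two ring products, the reaction energy in electronic energy between the separate, relaxed molecules of the two sides at ωB97M-V/def2-TZVP//B3LYP-D3(BJ)/def2-SVP in the gas phase for the bromo member, -30.9 kcal/mol, is higher than that for the formyl member, -33.8 kcal/mol. A second pair of barriers stands beside the first: the barrier in electronic energy above the separated molecules at B3LYP-D3(BJ)/def2-SVP in the gas phase for the formyl member, 13.0 kcal/mol, is lower than that for the bromo member, 17.0 kcal/mol.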